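Start with the drawing: `Fc1c(F)c(F)c([N:2]=[N+:9]=[N-:4])c(F)c1F.C/[CH:3]=[CH:5]\C=O>>C[C@H:3]1[N:4]=[N:9][N:2](c2c(F)c(F)c(F)c(F)c2F)[C@H:5]1C=O`. On the azide, N2 carries the pentafluorophenyl ring, N9 is the middle nitrogen and N4 is the bare end. On the alkene, C3 carries a methyl group and C5 carries the aldehyde group, and these two groups are drawn cis. N2-C5 forms and N4-C3 forms, and the product has a five-membered ring of three nitrogens and two carbons.

The step drawn here, read from left to right, is a 1,3-dipolar cycloaddition of an azide to an alkene.

From these structures, what height of barrier and what energy change should one look for? The forecaster reasoned that the pentafluorophenyl ring would lower the azide's filled orbitals and weaken its donation into the alkene. It also expected the cis methyl and aldehyde groups to cost something as both carbons pyramidalize. The forecaster concluded that these effects would leave an ordinary electronic barrier. For the energy change, the forecaster argued that trading two pi bonds for two sigma bonds should make the step clearly downhill. It also thought that conjugation to the aldehyde would be partly lost.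

Now for the calculation. Energies are given in electronic energy at ωB97M-V/def2-TZVP//B3LYP-D3(BJ)/def2-SVP in the gas phase and a barrier is counted from the separated molecules, unless something else is named. On that count, the climb to the saddle point is a barrier that comes to 16.8 kcal/mol above the separated molecules, in electronic energy at ωB97M-V/def2-TZVP//B3LYP-D3(BJ)/def2-SVP in the gas phase. The blind forecast of 21.0 kcal/mol for the barrier in electronic energy above the separated molecules at ωB97M-V/def2-TZVP//B3LYP-D3(BJ)/def2-SVP in the gas phase came out 4.2 kcal/mol too high.

The two partners also form a complex at the reactant end of the path, and that gives a second starting point. From there, the calculation has a barrier that comes to 24.6 kcal/mol above the complex of the two partners, in electronic energy at ωB97M-V/def2-TZVP//B3LYP-D3(BJ)/def2-SVP in the gas phase. The distance between the two starting points comes next. Counted from the complex of the two partners the barrier in electronic energy at B3LYP-D3(BJ)/def2-SVP in the gas phase is 9.7 kcal/mol higher than counted from the separated molecules. One caution: in a basis of this size each partner borrows the other's basis functions once the two are close, which lowers the complex and the transition state by a few kcal/mol against the separated molecules (basis-set superposition).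

Now keep the structures and change the method. One set of structures, the saddle point and the minima on both sides as optimised at B3LYP-D3(BJ)/def2-SVP, gives a barrier in electronic energy above the separated molecules in the gas phase of 11.6 kcal/mol at B3LYP-D3(BJ)/def2-SVP, 11.4 kcal/mol at PBE0-D3(BJ)/def2-SVP, 15.9 kcal/mol at ωB97X-D/def2-SVP, 19.2 kcal/mol at ωB97X-D/def2-TZVP and 16.8 kcal/mol at ωB97M-V/def2-TZVP. Measured against the first of those values, in electronic energy in the gas phase, the change from B3LYP-D3(BJ)/def2-SVP to PBE0-D3(BJ)/def2-SVP//B3LYP-D3(BJ)/def2-SVP moves the barrier, counted from the separated molecules, by 0.2 kcal/mol: the two values count as about the same. Next in the row, in electronic energy in the gas phase, the change from B3LYP-D3(BJ)/def2-SVP to ωB97X-D/def2-SVP//B3LYP-D3(BJ)/def2-SVP raises the barrier, counted from the separated molecules, by 4.3 kcal/mol. Then, for the fourth entry, in electronic energy in the gas phase, the change from B3LYP-D3(BJ)/def2-SVP to ωB97X-D/def2-TZVP//B3LYP-D3(BJ)/def2-SVP raises the barrier, counted from the separated molecules, by 7.6 kcal/mol.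

Last comes where the step leads. The path ends with a -20.3 kcal/mol reaction energy between the minima at the two ends of the path, in electronic energy at ωB97M-V/def2-TZVP//B3LYP-D3(BJ)/def2-SVP in the gas phase. The calculation also has a -12.8 kcal/mol reaction energy between the minima at the two ends of the path, in electronic energy at B3LYP-D3(BJ)/def2-SVP in the gas phase. Beside these stands a -28.2 kcal/mol reaction energy between the separate, relaxed molecules of the two sides, in electronic energy at ωB97M-V/def2-TZVP//B3LYP-D3(BJ)/def2-SVP in the gas phase. The blind forecast of -31.0 kcal/mol for the reaction energy in electronic energy between the separate, relaxed molecules of the two sides at ωB97M-V/def2-TZVP//B3LYP-D3(BJ)/def2-SVP in the gas phase came out 2.8 kcal/mol too low.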